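The forecaster thought of a single cyclic shift of electrons on seeing `CO[C:2]1=[C:4](F)[CH2:5][C:1](=O)[O:9][CH2:7]1>>CO[C:2]([C:4](F)=[CH2:5])=[CH2:7].O=[C:1]=[O:9]`. The step drawn here, read from left to right, is a retro-hetero-Diels-Alder loss of carbon dioxide from a 3,6-dihydro-2-pyranone to a diene. The ring as drawn has six atoms: C2, C4, C5, C1, O9 and C7. C2 bears the methoxy group and C4 bears the fluorine, and these two carbons share the ring double bond. C1 is the carbonyl carbon of the ester group; it is bonded to C5 on one side and to O9 on the other, and O9 is joined through C7 back to C2. Two bonds break, C5-C1 and C7-O9, and they sit on either side of the O9-C1 bond. The atoms C1 and O9 leave with the carbonyl oxygen as carbon dioxide. O9-C1 gains double-bond character. C5-C4 and C2-C7 each rise to a double bond, while C4-C2 drops to a single bond. What remains is a diene that carries the methoxy group on C2 and the fluorine on C4.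

The forecaster reasoned that the ring electrons would reorganize in one shift and that the electrons of the breaking bonds would build the new double bonds. The forecaster expected the methoxy group on C2 to donate into the developing diene. It reasoned, probably mistakenly, that this donation would stabilize a partial positive character at C7 as the carbon-oxygen bond lengthened; the methoxy group sits on the middle carbon of the C7-C2-C4 allyl unit, where it cannot take up that charge by resonance. The forecaster judged that the fluorine on C4 would have a small net effect. The forecaster argued that the step would demand heat, because a strong carbon-oxygen bond and a carbon-carbon bond would be traded for two pi bonds and carbon dioxide. The forecaster thought that the ring would have to stretch both bonds before reaching the saddle point. The forecaster inferred a barrier from that trade and expected the donor methoxy group to ease it slightly. For the geometry, the forecaster expected the carbon-oxygen bond to be long at the saddle point and the carbon-carbon bond to be lagging. The forecaster guessed one length for each of the two bonds. The forecaster argued that the saddle point should be central, because the step would release a stable gas yet would need heavy stretching.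

Next comes the calculation. What follows is free energy (harmonic, 1 atm) at ωB97M-V/def2-TZVP on geometries from B3LYP-D3(BJ)/def2-SVP in the gas phase wherever nothing else is named, with each barrier counted from the minimum at the reactant end of the path. For the climb out of the ring, the optimised path has a barrier of 42.3 kcal/mol in free energy (harmonic, 1 atm) above the minimum at the reactant end of the path at ωB97M-V/def2-TZVP//B3LYP-D3(BJ)/def2-SVP in the gas phase. The blind forecast of 38.0 kcal/mol for the barrier in free energy (harmonic, 1 atm) above the minimum at the reactant end of the path at ωB97M-V/def2-TZVP//B3LYP-D3(BJ)/def2-SVP in the gas phase lies 4.3 kcal/mol under the calculated value. The overall balance of the step is a reaction energy in free energy (harmonic, 1 atm) between the minima at the two ends of the path at ωB97M-V/def2-TZVP//B3LYP-D3(BJ)/def2-SVP in the gas phase that comes to -11.0 kcal/mol.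

Geometry comes next, beginning with the carbon-carbon bond to the carbonyl carbon. The optimised structures have C5-C1 at 1.52 Å at the reactant end of the path and C5-C1 at 1.71 Å at the transition state. The forecast of 2.20 Å for C5-C1 is 0.49 Å longer than the calculated value. The carbon-oxygen bond is the other one to inspect. Here the computed path has C7-O9 at 1.42 Å at the reactant end of the path and C7-O9 at 2.15 Å at the transition state. The forecast of 2.02 Å for C7-O9 is 0.13 Å shorter than the calculated value and counts as a hit.

Then the look of the saddle point. The charges are IAO charges and the bond orders are of Wiberg's kind, in the IAO basis, at B3LYP-D3(BJ)/def2-SVP. How far has each bond come? The path runs in one stage. The two bonds that break appear as C5-C1 with a bond order of 0.69 at the transition state and C7-O9 with a bond order of 0.30. Along the path C7-O9 changes before C5-C1, and at the transition state, C5-C1 is less advanced than C7-O9. The three bonds that end up drawn double stand at C5-C4 with a bond order of 1.21 at the transition state, C2-C7 with a bond order of 1.42 and O9-C1 with a bond order of 1.47. The remaining ring bond appears as C4-C2 with a bond order of 1.31. Across the two breaking bonds the calculation reports a synchronicity of 0.59 at the transition state. C5-C1 has covered 28% of the way to its product bond order at the transition state, while C7-O9 has covered 68% of the way to its product bond order. The two breaking bonds have made 48% of their change in bond order on average. The blind forecast that the transition state would be central holds: the saddle point is central.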